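Only the drawing is certain at the start, so begin there: `FC(F)(F)[C:3]#[CH:5].c1ccc2c(c1)O[BH:4]O2>>FC(F)(F)/[CH:3]=[CH:5]/[B:4]1Oc2ccccc2O1`. On the left, C3 carries the trifluoromethyl group, and C5, the other carbon of the triple bond, carries one hydrogen. B4 carries H4 and two ring oxygens, and that ring is fused to a benzene ring. On the right, the former H4 is bonded to C3, which still carries the trifluoromethyl group, and B4 is bonded to C5. As drawn, from left to right, this step is a hydroboration of an alkyne by a free monomeric borane, boron and hydrogen adding to one side over four centres. Partner A is `[CH:5]#[C:3]C(F)(F)F`, which bears C3 and C5, and partner B is `[BH:4]1Oc2ccccc2O1`, which bears B4 and H4.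

What has to happen? C5-B4 forms, C3-H4 forms and B4-H4 breaks. The drawing leaves the rest open. Do these changes belong to one stretch of path, or is there an intermediate to look for? The path has a single stage.

The next thing to know is how each bond stands at the saddle point, and that needs a definition: by bond order is meant the Wiberg bond order in the IAO basis, by charge the IAO charge, at B3LYP-D3(BJ)/def2-SVP. The optimised saddle point has lengths of 1.79 Å for C5-B4 and 1.67 Å for C3-H4 and 1.27 Å for B4-H4 at the transition state. For scale, the path opens with a B4-H4 distance of 1.19 Å at the reactant end of the path. It closes with a C5-B4 distance of 1.54 Å at the product end of the path and a C3-H4 distance of 1.09 Å.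

Distances alone give no measure of progress, so which of the two new bonds has come further? At the transition state, C3-H4 is less advanced than C5-B4: the bond order of C3-H4 at the transition state, 0.17, is smaller than that of C5-B4, 0.51. In terms of the whole change, C5-B4 has made 50% of its change in bond order at the transition state, while C3-H4 has made 18% of its change in bond order. And the bond that breaks? B4-H4 has made 33% of its change in bond order.

Where, then, does this point lie between the two ends? The three forming and breaking bonds have made 34% of their change in bond order on average, and the transition state is early.

Does charge move between the two molecules, and in which direction? Partner A has given up 0.18 e of charge at the transition state, and partner B has taken up 0.18 e of charge at the transition state.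

Two questions remain: how high is the climb, and where does the step end? For the energies, unless something else is named, barriers are counted from the separated molecules and given in electronic energy with zero-point energy, in the gas phase, at B3LYP-D3(BJ)/def2-TZVP//B3LYP-D3(BJ)/def2-SVP. The climb comes out as a barrier that comes to 36.7 kcal/mol above the separated molecules, in electronic energy with zero-point energy at B3LYP-D3(BJ)/def2-TZVP//B3LYP-D3(BJ)/def2-SVP in the gas phase. The step closes with a -53.0 kcal/mol reaction energy between the separate, relaxed molecules of the two sides, in electronic energy with zero-point energy at B3LYP-D3(BJ)/def2-TZVP//B3LYP-D3(BJ)/def2-SVP in the gas phase.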